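`C[c:6]1[n:2][n:10][cH:9][n:8][n:7]1.C[Se][CH:1]=[CH2:4]>>C[Se][C@H:1]1[C@@:6]2(C)[N:2]=[N:10][C@H:9]([N:8]=[N:7]2)[CH2:4]1`

`C[c:6]1[n:2][n:10][cH:9][n:8][n:7]1.COC(=O)[CH:1]=[CH2:4]>>COC(=O)[C@@H:1]1[C@:6]2(C)[N:2]=[N:10][C@@H:9]([N:8]=[N:7]2)[CH2:4]1`

One class holds both reactions shown: taken from left to right as drawn, either one is a Diels-Alder reaction of an azine with an alkene or allene.

Both reactions have the same ring on the left-hand side: six members, four of them nitrogen and two carbon, running C6, N2, N10, C9, N8, N7, with a methyl group on C6 and a hydrogen on C9. The other left-hand molecule is an alkene with the double bond C1-C4, in which C4 is the methylene end. The right-hand side of each reaction is a single bicyclic molecule: C6 and C9 are its bridgeheads, joined by three two-atom bridges, N2-N10, N7-N8 and C1-C4. Two new bonds appear, C6-C1 and C9-C4. C1-C4 drops to a single bond, as do C6-N2, C6-N7, N8-C9 and N10-C9, while N7-N8 and N2-N10 each rise to a double bond. No atom leaves: the right-hand side holds every atom of the left-hand side. The one group that is changed stands on C1: the methylseleno member carries a methylseleno group, bound through selenium, and the methoxycarbonyl member a methoxycarbonyl group, bound through its carbonyl carbon. On the left-hand side this group sits on an alkene carbon whose bonds change; on the right-hand side it sits on that same atom, now a bridge carbon bonded to the bridgehead C6.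

Both reaction energies are defined alike: the difference between the separate, relaxed molecules of the two sides, with the left-hand side subtracted; only the level changes; the reaction energies stay electronic and in the gas phase; two reaction energies within 1.0 kcal/mol of each other are too close to call; otherwise the more negative one is named as the lower; at neither level is a structure relaxed again: reactants and products stand as optimised at B3LYP-D3(BJ)/def2-SVP. For the reaction energy at B3LYP-D3(BJ)/def2-SVP the calculation returns -22.3 kcal/mol for the methylseleno member and -21.0 kcal/mol for the methoxycarbonyl member, so that the methylseleno member lies 1.3 kcal/mol lower. Taken at ωB97M-V/def2-TZVP, the reaction energy is -24.9 kcal/mol in the methylseleno member's case and -23.9 kcal/mol in the methoxycarbonyl member's: a difference of 1.0 kcal/mol, too close to call. Subtracting the methylseleno member's reaction energy from the methoxycarbonyl member's gives the energy of a formal exchange: the methoxycarbonyl member's reaction forwards, the methylseleno member's backwards. As the level changes, the methylseleno member's reaction energy shifts by -2.6 kcal/mol, the methoxycarbonyl member's by -2.9 kcal/mol: the difference goes from +1.3 kcal/mol to +1.0 kcal/mol, a change of 0.3 kcal/mol. For 319 counted pairs from 277 reactions of the class, by size, reaction energies shift by 3.7 kcal/mol in the median and differences change by 0.6 kcal/mol; eight in ten differences change by no more than 1.2 kcal/mol; ranking is possible at B3LYP-D3(BJ)/def2-SVP for 233 pairs: at ωB97M-V/def2-TZVP the ranking comes out the same in 198, opposite in 1, too close to call in 34; the pairs counted for the class include this pair. If a pair is a new one of this class, the difference at B3LYP-D3(BJ)/def2-SVP is kept as the estimate at ωB97M-V/def2-TZVP, with 1.2 kcal/mol either way covering eight cases out of ten; the lower member stays the lower in 198 of 233 pairs that can be ranked; for a single reaction energy the median shift is 3.7 kcal/mol: at least twice a difference's 0.6 kcal/mol; whether either level is right in itself, these counts do not say. For this pair the rule is off by 0.3 kcal/mol, a miss within the 1.2 kcal/mol that covers eight pairs in ten; and a ranking is possible at B3LYP-D3(BJ)/def2-SVP (the methylseleno member lower) but not at ωB97M-V/def2-TZVP.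

How often such an estimate holds was counted on some computed cases of the class; for further cases it may hold less often.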